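What has to happen in `C[C:7]1(N)CC(N)[CH:5]1[OH:9]>>C[CH:7](N)CC(N)[CH:5]=[O:9]`, and how much does the barrier of this step depend on the kind of calculation?

Let us start with the bonds that have to be made and broken. C7-H9 has to form, while O9-H9 and C7-C5 have to break, and C5-O9 rises to a double bond. That is the bond pattern of this step. The steps of its class are taken from two public data sets and computed anew: those in which the same pattern of bonds between the same elements forms, breaks and changes in order.

Now look at the reactant, `C[C:7]1(N)CC(N)[CH:5]1[OH:9]`, a cyclobutanol carrying two amino groups. Its four-membered ring consists of C7, C5, a methylene carbon and a carbon bearing an amino group and one hydrogen. Going round the ring, C7 is bonded to C5 on one side and to the methylene carbon on the other. The methylene carbon is bonded to the amino-bearing carbon, and that carbon is bonded to C5. Besides its two ring bonds, C7 carries a methyl group and an amino group, with no hydrogen on it. Besides its two ring bonds, C5 carries one hydrogen and the hydroxyl oxygen O9, and O9 bears H9.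

H9 therefore passes from O9 to C7, the ring neighbour of C5. C7-C5 is itself a ring bond, and its break opens the ring. The bonds to nitrogen and the methyl group stand outside the list of bonds that change.

The product, `C[CH:7](N)CC(N)[CH:5]=[O:9]`, is an open-chain aldehyde. C5 is now the aldehyde carbon, doubly bonded to O9, and C7 now bears the former H9 in place of its bond to C5.

Counted from the minimum at the reactant end of the path: electronic energies, gas phase, geometries from B3LYP-D3(BJ)/def2-SVP throughout. From M06-2X/def2-TZVP to ωB97M-V/def2-TZVP this step's barrier goes from 76.3 kcal/mol to 76.2 kcal/mol: by -0.1 kcal/mol. Its class, 194 steps computed alike, has a median of -0.3 kcal/mol for that change, with eight of ten from -1.2 kcal/mol to 0.0 kcal/mol: this step lies inside that span. A small median move, -0.3 kcal/mol: what counts on a next step of this class computed alike is the allowance, 0.9 kcal/mol around the barrier at M06-2X/def2-TZVP with the median added: it held in eight of ten or more of these steps. For this step the sum is 76.0 kcal/mol and the barrier at ωB97M-V/def2-TZVP 76.2 kcal/mol: 0.2 kcal/mol apart, within the allowance; with nothing added the two barriers lie 0.1 kcal/mol apart; this step is one of the 194 steps counted.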